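Looking at `COC(=O)[C:2]1=[CH:5][C@H:10]2[C:8](=O)[O:6][C@@H:9]1[C:3](C)=[C:11]2C(F)(F)F>>COC(=O)[c:2]1[cH:5][cH:10][c:11](C(F)(F)F)[c:3](C)[cH:9]1.O=[C:8]=[O:6]`, the forecaster thought first that the bridge would leave as carbon dioxide and that the carbocycle would become an aromatic ring. As drawn, from left to right, this step is a retro-Diels-Alder loss of carbon dioxide from the bicyclic adduct of a 2-pyrone and an alkyne.

What can be read off the drawing? The reactant has a carbocycle of six ring atoms, spanned by a lactone bridge. C10 is bonded to the carbonyl carbon C8, and C9 is bonded to the bridge oxygen O6. C11, next to C10, bears the trifluoromethyl group. C3, next to C9, bears the methyl group, and C2, also next to C9, bears the ester group. The bonds that break are C10-C8 and C9-O6, and C8 and O6 leave in carbon dioxide.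

What should set the length of each bond at the transition state? The forecaster reasoned that breaking C10-C8 would leave partial negative character on C10. It expected the trifluoromethyl group on the neighbouring C11 to stabilise that character and so let this bond stretch further. Breaking C9-O6 should leave some positive character on C9. The methyl group on C3 should stabilise it mildly, and the ester group on C2 should work against it. The forecaster concluded that the carbon-oxygen cleavage would lag somewhat. It expected C10-C8 to be considerably longer than C9-O6 at the transition state, with both partly broken.

How high should the barrier be? The forecaster reasoned that gaining the aromatic ring would lower the cost of the step. It expected the electron-poor substituents to help slightly. It then guessed a figure for the electronic barrier. Where should the transition state lie along the path? The forecaster pictured both bonds stretched with the aromatic ring still far from formed. It concluded that the position would be central.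

Now the calculation, and first the motion across the saddle point. The optimised structure has a single imaginary frequency of 609i cm-1. C10-C8 makes up 51% of the stretching of the two breaking bonds in the imaginary mode, and C9-O6 makes up 49% of the stretching of the two breaking bonds in the imaginary mode.

How long is the carbon-carbon bond at each of the two points that count? The optimised structures have C10-C8 at 1.55 Å at the reactant end of the path and C10-C8 at 1.79 Å at the transition state. The forecast of 2.25 Å for C10-C8 is 0.46 Å longer than the calculated value.

The same question goes to the carbon-oxygen bond. Here the structures hold C9-O6 at 1.46 Å at the reactant end of the path and C9-O6 at 1.91 Å at the transition state. The forecast of 2.02 Å for C9-O6 is 0.11 Å longer than the calculated value and counts as a hit. The forecast that C10-C8 would be longer than C9-O6 at the transition state does not hold.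

Any energy needs its terms fixed: what follows is electronic energy at ωB97M-V/def2-TZVP on geometries from B3LYP-D3(BJ)/def2-SVP in the gas phase wherever nothing else is named, with each barrier counted from the minimum at the reactant end of the path. What separates the two ends of the path? The calculation gives a reaction energy in electronic energy between the minima at the two ends of the path at ωB97M-V/def2-TZVP//B3LYP-D3(BJ)/def2-SVP in the gas phase that comes to -45.7 kcal/mol. And what stands in between? In the computed path the step faces a 21.8 kcal/mol barrier in electronic energy above the minimum at the reactant end of the path at ωB97M-V/def2-TZVP//B3LYP-D3(BJ)/def2-SVP in the gas phase. The blind forecast of 28.0 kcal/mol for the barrier in electronic energy above the minimum at the reactant end of the path at ωB97M-V/def2-TZVP//B3LYP-D3(BJ)/def2-SVP in the gas phase lies 6.2 kcal/mol over the calculated value.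

How far has each bond travelled at the saddle point? Again the terms come first: the bond orders are of Wiberg's kind, in the IAO basis and the charges are IAO charges, at B3LYP-D3(BJ)/def2-SVP. The two breaking bonds show a C10-C8 bond order of 0.60 at the transition state and a C9-O6 bond order of 0.46. C10-C8 has covered 33% of the way to its product bond order, and C9-O6 has covered 49% of the way to its product bond order. C9-O6 is further along than C10-C8 at the transition state. The forecast that the carbon-oxygen cleavage would lag does not hold.

What of the ring? Its bonds away from the bridge carbons stand at a C5-C2 bond order of 1.60 at the transition state and a C11-C3 bond order of 1.64. Around C10 the ring has a C10-C5 bond order of 1.14 and a C10-C11 bond order of 1.09. Around C9 it has a C2-C9 bond order of 1.15 and a C9-C3 bond order of 1.13. The departing unit has an O6-C8 bond order of 1.42. The two breaking bonds have made 41% of their change in bond order on average. The blind forecast that the transition state would be central holds: this is a central transition state.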